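Begin at the reactant end of the path, with both molecules as drawn and nothing taken on trust. The reaction as drawn is `Fc1ccc([C:3]#[N+:4][CH2-:9])cc1.C[C@@H](Cl)[CH:1]=[O:5]>>C[C@@H](Cl)[C@H:1]1[C:3](c2ccc(F)cc2)=[N:4][CH2:9][O:5]1`. The step drawn here, read from left to right, is a 1,3-dipolar cycloaddition of a nitrile ylide to a carbonyl group. A drawing gives the two ends and says nothing of the way between, and each claim has to be checked atom by atom.

The left-hand molecule `[CH2-:9][N+:4]#[C:3]c1ccc(F)cc1` has a fluorophenyl ring on C3, with the fluorine para to C3. C3 is triply bonded to N4, which carries a formal positive charge, and N4 is bonded to the methylene carbon C9, which carries a formal negative charge. The other molecule, `C[C@@H](Cl)[CH:1]=[O:5]`, is an aldehyde: C1 is doubly bonded to O5 and singly to a carbon that bears chlorine and a methyl group.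

Now the right-hand side, `C[C@@H](Cl)[C@@H:1]1[O:5][CH2:9][N:4]=[C:3]1c1ccc(F)cc1`, which holds a five-membered ring with one oxygen and one nitrogen in it. Read around that ring by its labels, C1 is bonded to C3 and to O5, O5 to C9, C9 to N4, and N4 doubly to C3. Two bonds form: C3-C1 and C9-O5. C1-O5 drops to a single bond.

Two conventions come next, and they hold for every number below. The level is B3LYP-D3(BJ)/def2-SVP in the gas phase and the energies are given in electronic energy, unless something else is named; a barrier is counted from the complex of the two partners. Further, by bond order is meant the Wiberg bond order in the IAO basis.

How far apart do C3 and C1 stand on the climb, and how far C9 and O5? 25% into the stretch of the path in which the bonds change, the electronic energy at B3LYP-D3(BJ)/def2-SVP in the gas phase stands at 2.4 kcal/mol above the complex of the two partners; C3-C1 is 2.26 Å long (bond order 0.27), C9-O5 is 2.58 Å long (0.10).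

Where does the transition state lie? The transition state comes at 40% of the stretch of the path in which the bonds change.

How high is it? The computed climb is a 3.1 kcal/mol barrier in electronic energy above the complex of the two partners at B3LYP-D3(BJ)/def2-SVP in the gas phase. Right beside it stands a 3.4 kcal/mol barrier in electronic energy above the complex of the two partners at ωB97M-V/def2-TZVP//B3LYP-D3(BJ)/def2-SVP in the gas phase.

How far have the bond changes come there? Judged by how far the bond changes have come at the transition state, 25% on average (under 40% early, over 60% late), the transition state is early; the per cent of the stretch says where it lies on the way, which is another measure. The path runs in one stage.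

And C3-C1 and C9-O5 on the product side of the barrier: how long are they? 99% into the stretch of the path in which the bonds change, the electronic energy at B3LYP-D3(BJ)/def2-SVP in the gas phase stands at 39.7 kcal/mol below the complex of the two partners; C3-C1 is 1.61 Å long (bond order 0.94), C9-O5 is 1.57 Å long (0.86). At 99% of that stretch the path is not yet at its end: the energy there lies 9.1 kcal/mol above the minimum at the product end of the path. The calculation gives a -48.8 kcal/mol reaction energy in electronic energy between the minima at the two ends of the path at B3LYP-D3(BJ)/def2-SVP in the gas phase. For steps of this kind the more reliable ωB97M-V/def2-TZVP puts the reaction energy about 7 kcal/mol lower than B3LYP-D3(BJ)/def2-SVP does, which would make it about -56 kcal/mol for this step.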